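Which groups sit at the reacting atoms? In the diazo compound `COC(=O)[CH:6]=[N+:5]=[N-:1]`, C6 carries one hydrogen and a methyl ester group, and the chain continues from it to N5, the central nitrogen, and on to N1, the terminal nitrogen. In the alkene `CC[C:3](C)=[CH2:4]`, C3 carries a methyl group and an ethyl group, and C4 is a methylene end with two hydrogens.

What do these two molecules become? The product as drawn is `CC[C@:3]1(C)[N:1]=[N:5][C@H:6](C(=O)OC)[CH2:4]1`. The step drawn here, read from left to right, is a 1,3-dipolar cycloaddition of a diazo compound to an alkene.

Which bonds change? C6-C4 forms, and it joins the carbon that carries the ester group to the methylene end of the alkene. N1-C3 forms, and it joins the terminal nitrogen to the carbon that carries the methyl and ethyl groups. C6-N5 drops to a single bond. C4-C3 drops to a single bond. Between N1 and N5 the drawing shows a double bond on both sides of the arrow.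

What becomes of the formal charges? The diazo compound is drawn with a positive charge on N5 and a negative charge on N1. The product is drawn with no formal charges.

What is new in the product? A ring closes through C3, N1, N5, C6 and C4. C3 now bears no hydrogen and is a stereocentre, with its methyl and ethyl groups still in place. C6 keeps its hydrogen and its ester group and is also a stereocentre.

On geometries from B3LYP-D3(BJ)/def2-SVP throughout: electronic energies in the gas phase, with barriers from the separated molecules.

15.7 kcal/mol at B3LYP-D3(BJ)/def2-SVP, 20.4 kcal/mol at ωB97M-V/def2-TZVP: this step's barrier moves by +4.7 kcal/mol between the two. Of its class 639 steps are computed alike: for them that move has a median of +4.0 kcal/mol, and eight of ten lie between +3.2 kcal/mol and +5.8 kcal/mol: this step lies inside that span. Add the class's median to a barrier at B3LYP-D3(BJ)/def2-SVP: in eight of ten or more of these steps the sum lay within 1.8 kcal/mol of the barrier at ωB97M-V/def2-TZVP; on a next step of the class allow for as much. On this step itself 15.7 kcal/mol with the median added gives 19.7 kcal/mol, 0.7 kcal/mol from the 20.4 kcal/mol at ωB97M-V/def2-TZVP: within that allowance; taken as it is, the barrier at B3LYP-D3(BJ)/def2-SVP misses that at ωB97M-V/def2-TZVP by 4.7 kcal/mol; this step is one of the 639 steps counted.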